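`CC(C)(C)[C:3](=[O:1])[SiH3:4]`

The carbonyl carbon C3 carries a tert-butyl group and a silyl group, and O1 is bonded to C3 alone: `CC(C)(C)[C:3](=[O:1])[SiH3:4]>>CC(C)(C)[C:3][O:1][SiH3:4]`.

The step drawn here, read from left to right, is a 1,2-shift of silicon from carbon to oxygen in an acylsilane.

What is the molecule on the left? It is a neutral acylsilane in which C3 has three neighbours: O1 through a double bond, Si4 through a single bond, and the central carbon of the tert-butyl group through a single bond. Si4 bears three hydrogens.

What stands on the right? It is a neutral carbene. C3 is drawn with two neighbours, the central carbon of the tert-butyl group and O1, and it carries no hydrogen. O1 bridges C3 and Si4 through two single bonds.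

Which bonds differ between the two sides? Si4-O1 is the new bond on the product side, and Si4-C3 is gone. C3-O1 drops to a single bond.

Electronic energies in the gas phase are used throughout; the geometries come from B3LYP-D3(BJ)/def2-SVP and stay the same at both levels; reaction energies are differences between the reactant and the product, each at its lowest located minimum.

For this step the calculation gives a reaction energy of 33.8 kcal/mol at B3LYP/def2-SVP and of 35.9 kcal/mol at B3LYP-D3(BJ)/def2-SVP: the reaction energy shifts by +2.1 kcal/mol.

Over 105 counted steps of this class, the same change of level shifts the reaction energy by +1.8 kcal/mol in the median, by +0.9 kcal/mol to +2.8 kcal/mol in eight of ten; among those counted, this step lies inside that span.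

For a further step in this class, the class's rule gives that step's reaction energy at B3LYP-D3(BJ)/def2-SVP as the one at B3LYP/def2-SVP plus 1.8 kcal/mol, allowing 1.0 kcal/mol (how far that span reaches from its median); such a margin covers the move from one level to the other and says nothing of the error left at the second.

On this step: 33.8 kcal/mol plus 1.8 kcal/mol gives 35.6 kcal/mol; the value computed at B3LYP-D3(BJ)/def2-SVP is 35.9 kcal/mol; the two values lie 0.3 kcal/mol apart, inside the margin. On the same geometries the more reliable ωB97M-V/def2-TZVP gives this step a reaction energy of +28.9 kcal/mol.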